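`C#[C:2][C@@H:3](C[OH:4])[CH:7]=[O:6]`

I trace the ring in which the bonds change. H4, O4, C3, C2, C7, O6, and back to H4. Six atoms. The reaction is `C#[C:2][C@@H:3](C[OH:4])[CH:7]=[O:6]>>C#[C:2][C@H:7]([OH:6])[C@H:3]1C[O:4]1`.

I read the reactant, `C#[C:2][C@@H:3](C[OH:4])[CH:7]=[O:6]`. C3 carries three groups: the ethynyl group through C2, the aldehyde carbon C7, and a methylene group that bears the hydroxyl O4 with H4. C7 is double-bonded to O6.

Now the product, `C#[C:2][C@H:7]([OH:6])[C@H:3]1C[O:4]1`. C2 sits on C7. O6 holds the former H4. O4 is bonded to C3, and with the methylene carbon that closes a three-membered ring.

I list the changes. C7-C2 forms. O4-C3 forms. O6-H4 forms. C3-C2 breaks. O4-H4 breaks. C7-O6 drops to a single bond. So the ethynyl group shifts to the neighbouring carbon, the oxygen takes the vacated place, and the hydrogen goes from one oxygen to the other.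

What do I want to know? How long is each of these five bonds at the saddle point? Has the carbon shift come as far as the hydrogen transfer? Where does the ring closure stand?

Lengths come next. The calculation gives 1.53 Å for C7-C2 and 2.04 Å for O4-C3 and 1.44 Å for O6-H4 and 1.98 Å for C3-C2 and 1.11 Å for O4-H4 at the transition state. For reference I keep C3-C2 measuring 1.46 Å in the reactant as the data set optimised it and O4-H4 measuring 0.98 Å.

I need a common yardstick for the bonds: by bond order is meant the Wiberg bond order in the IAO basis, by charge the IAO charge, at B3LYP-D3(BJ)/def2-SVP on the data set's geometries.

I take the carbon shift. On the new bond, C7-C2 stands at 83% of its change in bond order at the transition state. On the old one, C3-C2 stands at 74% of its change in bond order.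

I take the hydrogen. The calculation finds that O6-H4 stands at 31% of its change in bond order, and O4-H4 stands at 31% of its change in bond order. Compared with each other, O6-H4 and O4-H4 are about equally far along at the transition state.

How does the shift compare with the hydrogen transfer? At the transition state, C7-C2 is further along than O6-H4. And the ring closure? Here O4-C3 stands at 33% of its change in bond order at the transition state, and C3-C2 is further along than O4-C3 at the transition state.

What has happened to the carbonyl group? The calculation gives a bond order of 1.19 for C7-O6 at the transition state. Its oxygen carries a charge of -0.37 e on O6 in the reactant as the data set optimised it and then a charge of -0.62 e on O6 at the transition state. What about the carbon that the ethynyl group leaves? It has a charge of -0.18 e on C3 in the reactant as the data set optimised it and a charge of 0.05 e on C3 at the transition state.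

Does the saddle point look like one side? The calculation says that on average the several forming and breaking bonds stand at 50% of their change in bond order, and the saddle point is central.

Now the energies, with the convention stated once: the level is B97-D3/def2-mSVP in the gas phase and the energies are given in electronic energy, unless something else is named; a barrier is counted from the reactant as the data set optimised it. The energies at B97-D3/def2-mSVP are those of the data set of Grambow, Pattanaik and Green; the set checked that the motion of the imaginary mode fits the bonds that change and reports no path followed down from the saddle point; bond orders, charges and any energy named at B3LYP-D3(BJ)/def2-SVP are ours, on the data set's geometries.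

How high is the climb? The calculation gives a barrier of 69.5 kcal/mol in electronic energy at B97-D3/def2-mSVP in the gas phase (above the reactant as the data set optimised it). How do the two sides compare? It gives a reaction energy of 24.6 kcal/mol in electronic energy at B97-D3/def2-mSVP in the gas phase (between the two sides as the data set optimised them). For the way back, it gives a reverse barrier of 44.8 kcal/mol in electronic energy at B97-D3/def2-mSVP in the gas phase (above the product as the data set optimised it).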